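`COC(=O)[N:6]=[N+:2]=[N-:1].CC(=O)N[C:5](C)=[CH2:4]`

What does an acetamido group on C5, in the place of a methyl group, do to the barrier and to the transition state of this azide cycloaddition?

The acetamido member is drawn as `COC(=O)[N:6]=[N+:2]=[N-:1].CC(=O)N[C:5](C)=[CH2:4]>>COC(=O)[N:6]1[N:2]=[N:1][C@@:5](C)(NC(C)=O)[CH2:4]1`. The azide carries an ester group on N6. The alkene has a bare methylene end, C4, while its other carbon, C5, bears a methyl group and the acetamido group. The methyl member uses the same azide with the alkene `[CH2:4]=[C:5](C)C`, which has a second methyl group on C5 in the place of the acetamido group. Two bonds form, N6-C4 and N1-C5. The product ring holds five atoms: N6, N2, N1, C5 and C4. The varied group sits directly on C5, an atom that gains a bond.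

The forecaster reasoned that the ester group would make the azide an electrophilic dipole. It expected donation from the alkene into the azide to govern the step. The forecaster reasoned that the acetamido nitrogen would be a much stronger donor than a methyl group, and that it would make C4 markedly electron rich. It expected this to amplify the charge transfer and to stabilize positive character developing at C5. The forecaster judged that sharing the lone pair with the acetyl carbonyl would temper the donation only in part. The forecaster expected the acetamido member to have the lower barrier by a clear margin.

What follows is electronic energy at ωB97M-V/def2-TZVP on geometries from B3LYP-D3(BJ)/def2-SVP in the gas phase, with each barrier counted from the complex of the two partners, wherever nothing else is named. Concerning the order of the two members, the blind forecast that the acetamido member would have the lower barrier does not hold: the barrier in electronic energy above the complex of the two partners at ωB97M-V/def2-TZVP//B3LYP-D3(BJ)/def2-SVP in the gas phase for the acetamido member, 30.7 kcal/mol, is higher than that for the methyl member, 26.4 kcal/mol. The blind forecast of 4.0 kcal/mol for the gap by which the acetamido member would lie below the other, both barriers taken in electronic energy above the complex of the two partners at ωB97M-V/def2-TZVP//B3LYP-D3(BJ)/def2-SVP in the gas phase, came out 8.3 kcal/mol too large. In the calculation, the barrier in electronic energy above the complex of the two partners at ωB97M-V/def2-TZVP//B3LYP-D3(BJ)/def2-SVP in the gas phase of the acetamido member lies 4.3 kcal/mol above that of the methyl member.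

Now each transition state, bond by bond. By bond order is meant the Wiberg bond order in the IAO basis, by charge the IAO charge, at B3LYP-D3(BJ)/def2-SVP. The bond N1-C5 ends on the carbon that carries the varied group. The two members are about the same in the share of its change in bond order that N1-C5 has made and the charge on N6, all at the transition state. The other forming bond is N6-C4, at the methylene end. The calculation finds that the share of its change in bond order that N6-C4 has made at the transition state of the acetamido member, 37%, is larger than that at the transition state of the methyl member, 31%. Within the acetamido member, at the transition state of the acetamido member, N6-C4 and N1-C5 are about equally far along. Taking the position on the path, the transition state is early in both members.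

Next come the charges on the carbons and on N1. On the carbon that carries the group, the charge on C5 at the transition state of the methyl member, 0.03 e, is more negative than that at the transition state of the acetamido member, 0.10 e. The methylene end shows -0.25 e on C4 at the transition state of the acetamido member, beside -0.23 e on C4 at the transition state of the methyl member. The terminal azide nitrogen shows -0.16 e on N1 at the transition state of the acetamido member, beside -0.14 e on N1 at the transition state of the methyl member.

The end of the step remains. The reaction energy in electronic energy between the minima at the two ends of the path at ωB97M-V/def2-TZVP//B3LYP-D3(BJ)/def2-SVP in the gas phase for the methyl member, -26.8 kcal/mol, is lower than that for the acetamido member, -21.7 kcal/mol.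

For comparison, the acetamido member has a 26.6 kcal/mol barrier in electronic energy above the complex of the two partners at B3LYP-D3(BJ)/def2-SVP in the gas phase for the acetamido member. The methyl member has a 20.8 kcal/mol barrier in electronic energy above the complex of the two partners at B3LYP-D3(BJ)/def2-SVP in the gas phase for the methyl member.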